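`C=C[C:3]#[N+:5][O-:1].CC(C)(Br)[CH:4]=[O:9]`

Start with the ring of five atoms in which the bonds change: C3, N5 and O1 come from one partner, C4 and O9 from the other. Write the reaction down and keep it in front of you: `C=C[C:3]#[N+:5][O-:1].CC(C)(Br)[CH:4]=[O:9]>>C=C[C:3]1=[N:5][O:1][C@H:4](C(C)(C)Br)[O:9]1`. As drawn, from left to right, this step is a 1,3-dipolar cycloaddition of a nitrile oxide to a carbonyl group. A word on how we speak of bonds today: the bond orders are of Wiberg's kind, in the IAO basis.

Now read the drawing with me. In the left-hand partner, C3 is bonded to N5 and N5 to O1, so you have a chain of three atoms, with a formal positive charge on N5 and a formal negative charge on O1. C3 also carries the vinyl group. In the right-hand partner, C4 and O9 are the two atoms of the carbonyl group; C4 also carries a hydrogen and a carbon that bears bromine and two methyl groups. Take the two ends of the chain, C3 and O1, and the two atoms C4 and O9, and you can see what has to happen to close the ring. Two bonds form, C3-O9 and O1-C4. In the drawing, C3-N5 drops to a double bond and O9-C4 drops to a single bond. The vinyl group and the bromine-bearing carbon stand outside the ring, and the drawn product carries no formal charges.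

With the structures in hand, you can turn to the energies, and one convention goes with them: barriers are counted from the complex of the two partners; unless something else is named they are given in electronic energy, in the gas phase, at B3LYP-D3(BJ)/def2-SVP. Where does the transition state lie? The transition state lies at 44% of the stretch of the path in which the bonds change. Put your eye on the atoms C3 and O9, and on O1 and C4, at that point. 44% into the stretch of the path in which the bonds change, the electronic energy at B3LYP-D3(BJ)/def2-SVP in the gas phase stands at 16.1 kcal/mol above the complex of the two partners; C3-O9 is 1.95 Å long (bond order 0.32), O1-C4 is 2.14 Å long (0.29).

How high is the barrier? You are looking at a barrier in electronic energy above the complex of the two partners at B3LYP-D3(BJ)/def2-SVP in the gas phase that comes to 16.1 kcal/mol. Beside it stands a barrier in electronic energy above the complex of the two partners at ωB97M-V/def2-TZVP//B3LYP-D3(BJ)/def2-SVP in the gas phase that comes to 15.8 kcal/mol. And how far have the bond changes come at that saddle point? Judged by how far the bond changes have come at the transition state, 31% on average (under 40% early, over 60% late), the transition state is early; the per cent of the stretch says where it lies on the way, which is another measure. Along the path the bonds change in one stage.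

What do C3-O9 and O1-C4 look like further along the path? 97% into the stretch of the path in which the bonds change, the electronic energy at B3LYP-D3(BJ)/def2-SVP in the gas phase stands at 18.8 kcal/mol below the complex of the two partners; C3-O9 is 1.39 Å long (bond order 0.99), O1-C4 is 1.58 Å long (0.84). Mind that the point at 97% of that stretch is not the path's end: its energy stands 6.7 kcal/mol above the minimum at the product end of the path. The calculation gives a reaction energy of -25.5 kcal/mol in electronic energy between the minima at the two ends of the path at B3LYP-D3(BJ)/def2-SVP in the gas phase. On the same geometries the more reliable ωB97M-V/def2-TZVP gives this step a reaction energy of -36.3 kcal/mol.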